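`[BH3-:3][NH3+:5].CCC[N:4]=[C:6](C)C`

Two methyl groups sit on C6 of the imine and a propyl group on N4, and the amine borane has three hydrogens on B3, among them H3, and three on N5, among them H5: `[BH3-:3][NH3+:5].CCC[N:4]=[C:6](C)C>>[BH2:3][NH2:5].CCC[NH:4][CH:6](C)C`. As drawn, from left to right, this step is a transfer of two hydrogens from an amine borane to an imine. The amine borane `[BH3-:3][NH3+:5]` is drawn with a minus charge on B3 and a plus charge on N5, joined by a single bond. The imine `CCC[N:4]=[C:6](C)C` has a double bond between C6 and N4. On the product side stand `[BH2:3][NH2:5]`, with two hydrogens each on B3 and N5 and no formal charges, and the amine `CCC[NH:4][CH:6](C)C`. Its N4 carries the former H5 along with the propyl group and C6, and its C6 carries the former H3 along with the two methyl groups. The new bonds are H5-N4 and H3-C6; H5-N5 and B3-H3 are gone. C6-N4 drops to a single bond. Each reaction energy is taken between the separate, relaxed molecules of the two sides; the comparison is of electronic energies in the gas phase; both levels are run on one set of geometries, from B3LYP-D3(BJ)/def2-SVP. This step's reaction energy is -27.4 kcal/mol at M06-2X/def2-TZVP and -26.4 kcal/mol at ωB97M-V/def2-TZVP, a shift of +1.0 kcal/mol. Among the 127 steps counted for this class, the median shift is +1.2 kcal/mol and eight of ten fall between +0.8 kcal/mol and +1.6 kcal/mol; this step is among those counted and lies inside that span. As to a further step of the class, its reaction energy at M06-2X/def2-TZVP plus 1.2 kcal/mol stands for the one at ωB97M-V/def2-TZVP, give or take 0.4 kcal/mol, as far as that span reaches from the median; what the margin covers is the shift's spread among the counted steps, not the error of either level. Worked on this step, -27.4 kcal/mol plus 1.2 kcal/mol makes -26.2 kcal/mol; the calculation at ωB97M-V/def2-TZVP has -26.4 kcal/mol, 0.2 kcal/mol away, inside the margin.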